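I look at the step as drawn: `Fc1ccccc1[C:1]#[N+:6][S-:5].C/[CH:4]=[CH:2]\C=O>>C[C@@H:4]1[C:1](c2ccccc2F)=[N:6][S:5][C@@H:2]1C=O`. C1 carries the fluorophenyl ring, with the fluorine on the ring carbon next to the point of attachment. C1 is bonded to N6, and N6 to S5. N6 bears the positive formal charge and S5 the negative one. On the other partner, C4 carries a methyl group and C2 carries the aldehyde group. C4 and C2 share the double bond.

The step drawn here, read from left to right, is a 1,3-dipolar cycloaddition of a nitrile sulfide to an alkene.

Two bonds form: C1-C4 and S5-C2. C4-C2 drops to a single bond, and C1-N6 drops from a triple to a double bond. The drawn product has a five-membered ring of three carbons, one nitrogen and one sulfur.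

Now my questions. How high is the saddle point between these molecules and that ring? Which number do I call the barrier? How far does that number move when I change the kind of energy? Where does the step end?

I fix my terms now. Unless something else is named, an energy here is an electronic energy at ωB97M-V/def2-TZVP on geometries from B3LYP-D3(BJ)/def2-SVP in the gas phase, and a barrier is counted from the separated molecules.

The calculation finds a barrier of 6.8 kcal/mol in electronic energy above the separated molecules at ωB97M-V/def2-TZVP//B3LYP-D3(BJ)/def2-SVP in the gas phase. That is my bare number. Zero-point energy is the vibrational energy that every molecule retains even at absolute zero. I bring it in and write a barrier of 7.8 kcal/mol in electronic energy with zero-point energy above the separated molecules at ωB97M-V/def2-TZVP//B3LYP-D3(BJ)/def2-SVP in the gas phase.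

Next I take enthalpy, and I have a barrier of 7.4 kcal/mol in enthalpy above the separated molecules at ωB97M-V/def2-TZVP//B3LYP-D3(BJ)/def2-SVP in the gas phase. I note the shift too: going from electronic energy to enthalpy at B3LYP-D3(BJ)/def2-SVP in the gas phase moves the barrier, counted from the separated molecules, by 0.5 kcal/mol, which counts as about the same.

Now free energy. The saddle point shows a barrier of 20.9 kcal/mol in free energy (harmonic, 1 atm) above the separated molecules at ωB97M-V/def2-TZVP//B3LYP-D3(BJ)/def2-SVP in the gas phase. Seen as a shift, going from electronic energy to free energy (harmonic, 1 atm) at B3LYP-D3(BJ)/def2-SVP in the gas phase raises the barrier, counted from the separated molecules, by 14.0 kcal/mol.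

I turn to the low modes. With the treatment after Grimme, I write a barrier of 21.7 kcal/mol in free energy (low modes after Grimme, 1 atm) above the separated molecules at ωB97M-V/def2-TZVP//B3LYP-D3(BJ)/def2-SVP in the gas phase. As a shift, going from electronic energy to free energy (low modes after Grimme, 1 atm) at B3LYP-D3(BJ)/def2-SVP in the gas phase raises the barrier, counted from the separated molecules, by 14.8 kcal/mol.

The standard state comes next. On the harmonic line I get a barrier of 19.0 kcal/mol in free energy (harmonic, 1 M) above the separated molecules at ωB97M-V/def2-TZVP//B3LYP-D3(BJ)/def2-SVP in the gas phase. Here going from electronic energy to free energy (harmonic, 1 M) at B3LYP-D3(BJ)/def2-SVP in the gas phase raises the barrier, counted from the separated molecules, by 12.1 kcal/mol. On the Grimme line I get a barrier of 19.8 kcal/mol in free energy (low modes after Grimme, 1 M) above the separated molecules at ωB97M-V/def2-TZVP//B3LYP-D3(BJ)/def2-SVP in the gas phase. Here going from electronic energy to free energy (low modes after Grimme, 1 M) at B3LYP-D3(BJ)/def2-SVP in the gas phase raises the barrier, counted from the separated molecules, by 12.9 kcal/mol.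

That leaves the end of the step. The path closes with a reaction energy of -28.2 kcal/mol in electronic energy between the minima at the two ends of the path at B3LYP-D3(BJ)/def2-SVP in the gas phase. The same two minima show a reaction energy of -40.3 kcal/mol in electronic energy between the minima at the two ends of the path at ωB97M-V/def2-TZVP//B3LYP-D3(BJ)/def2-SVP in the gas phase.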